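The reaction as drawn, `COC(=O)O[C@@H:9]1[CH2:5][N:3]1[N:6]=O>>COC(=O)O[CH:9]=[CH2:5].O=[N+:6]=[N-:3]`, starts from a three-membered ring of C9, C5 and N3. C9 carries the carbonate group through an oxygen atom, and the far end of that group is a methoxy group. C5 is a methylene carbon. N3 bears N6, the nitrogen of the nitroso group. Every reacting atom thus sits in the ring or directly beside it.

The step drawn here, read from left to right, is a cheletropic loss of nitrous oxide from an N-nitrosoaziridine.

Two bonds break, C9-N3 and C5-N3. In the drawn products, C9-C5 rises to a double bond. N3-N6 rises to a double bond as well, and the carbonate group stays on C9. The saddle point of this step and the minima on both sides were optimised at B3LYP-D3(BJ)/def2-SVP, and every other level in this discussion is a single point on those geometries. How high is the saddle point, what is the reaction energy, and how far do these numbers differ from level to level?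

Unless something else is named, an energy here is an electronic energy at B3LYP-D3(BJ)/def2-SVP in the gas phase, and a barrier is counted from the reactant at its lowest located minimum. The calculation gives a barrier in electronic energy above the reactant at its lowest located minimum at B3LYP-D3(BJ)/def2-SVP in the gas phase that comes to 22.7 kcal/mol. Among the single points, the series opens with a barrier in electronic energy above the reactant at its lowest located minimum at PBE0-D3(BJ)/def2-TZVP//B3LYP-D3(BJ)/def2-SVP in the gas phase that comes to 24.0 kcal/mol. Next comes a barrier in electronic energy above the reactant at its lowest located minimum at M06-2X/6-31G(d)//B3LYP-D3(BJ)/def2-SVP in the gas phase that comes to 29.2 kcal/mol. A pair of single points shares one functional and differs in basis set, and these two give a barrier in electronic energy above the reactant at its lowest located minimum at ωB97X-D/def2-SVP//B3LYP-D3(BJ)/def2-SVP in the gas phase that comes to 30.2 kcal/mol and a barrier in electronic energy above the reactant at its lowest located minimum at ωB97X-D/def2-TZVP//B3LYP-D3(BJ)/def2-SVP in the gas phase that comes to 26.2 kcal/mol. The series closes with a barrier in electronic energy above the reactant at its lowest located minimum at ωB97M-V/def2-TZVP//B3LYP-D3(BJ)/def2-SVP in the gas phase that comes to 26.9 kcal/mol.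

Now the two sides of the equation. The optimised structures themselves yield a -26.9 kcal/mol reaction energy in electronic energy between the separate, relaxed molecules of the two sides at B3LYP-D3(BJ)/def2-SVP in the gas phase. The single points begin with a -25.1 kcal/mol reaction energy in electronic energy between the separate, relaxed molecules of the two sides at PBE0-D3(BJ)/def2-TZVP//B3LYP-D3(BJ)/def2-SVP in the gas phase. Then comes a -18.7 kcal/mol reaction energy in electronic energy between the separate, relaxed molecules of the two sides at M06-2X/6-31G(d)//B3LYP-D3(BJ)/def2-SVP in the gas phase. The pair that shares one functional gives a -21.7 kcal/mol reaction energy in electronic energy between the separate, relaxed molecules of the two sides at ωB97X-D/def2-SVP//B3LYP-D3(BJ)/def2-SVP in the gas phase and a -27.6 kcal/mol reaction energy in electronic energy between the separate, relaxed molecules of the two sides at ωB97X-D/def2-TZVP//B3LYP-D3(BJ)/def2-SVP in the gas phase. The series ends with a -24.9 kcal/mol reaction energy in electronic energy between the separate, relaxed molecules of the two sides at ωB97M-V/def2-TZVP//B3LYP-D3(BJ)/def2-SVP in the gas phase.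

How far does each single point stand from the barrier at the geometry's own level? Keeping the same order, in electronic energy in the gas phase, the change from B3LYP-D3(BJ)/def2-SVP to PBE0-D3(BJ)/def2-TZVP//B3LYP-D3(BJ)/def2-SVP raises the barrier, counted from the reactant at its lowest located minimum, by 1.3 kcal/mol. Next, in electronic energy in the gas phase, the change from B3LYP-D3(BJ)/def2-SVP to M06-2X/6-31G(d)//B3LYP-D3(BJ)/def2-SVP raises the barrier, counted from the reactant at its lowest located minimum, by 6.5 kcal/mol. For the pair that shares one functional, in electronic energy in the gas phase, the change from B3LYP-D3(BJ)/def2-SVP to ωB97X-D/def2-SVP//B3LYP-D3(BJ)/def2-SVP raises the barrier, counted from the reactant at its lowest located minimum, by 7.5 kcal/mol, and in electronic energy in the gas phase, the change from B3LYP-D3(BJ)/def2-SVP to ωB97X-D/def2-TZVP//B3LYP-D3(BJ)/def2-SVP raises the barrier, counted from the reactant at its lowest located minimum, by 3.5 kcal/mol. Finally, in electronic energy in the gas phase, the change from B3LYP-D3(BJ)/def2-SVP to ωB97M-V/def2-TZVP//B3LYP-D3(BJ)/def2-SVP raises the barrier, counted from the reactant at its lowest located minimum, by 4.2 kcal/mol.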